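`C[C:9]([CH3:2])=[CH:3][C-:5](C)[N+:10]#[C:4]c1ccncc1`

Two bonds are at stake in the drawing: H2-C4 has to form and H2-C2 has to break. The reaction as drawn is `C[C:9]([CH3:2])=[CH:3][C-:5](C)[N+:10]#[C:4]c1ccncc1>>C[C:9](=[CH2:2])/[CH:3]=[C:5](C)\[N:10]=[CH:4]\c1ccncc1`. The step drawn here, read from left to right, is a [1,6] shift of hydrogen from a methyl group, cis to the dipole on the far carbon of the vinyl group, to the nitrile carbon of a C-vinyl nitrile ylide, giving a 2-azatriene.

Take nothing on trust and check the drawing atom by atom. In the reactant, C5 carries the formal negative charge and a methyl group, and N10 carries the formal positive charge. C4 is triply bonded to N10 and holds the pyridine ring, with no hydrogen on it. C9 carries two methyl carbons, and one of them, C2, is the carbon that holds H2. C3 links C9 to C5 and has its double bond to C9. In the product the formal charges are gone. C2-C9 rises to a double bond, C9-C3 drops to a single bond, and C3-C5 rises to a double bond. C4 now holds the former H2, and C4 and N10 are joined by a double bond. The chain that H2 has to span runs from C2 through C9, C3, C5 and N10 to C4.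

A drawing holds atoms and bonds; energies have to come from the calculation. The setting, unless another is named: electronic energy, B3LYP-D3(BJ)/def2-SVP, the gas phase, with a barrier measured from the minimum at the reactant end of the path. Bonds get numbers as well: the bond orders are of Wiberg's kind, in the IAO basis and the charges are IAO charges.

Now H2 itself. How far does it stand from C4, and how firmly does C2 still hold it, at a point on the way up? At 28% of the stretch of the path in which the bonds change, the electronic energy at B3LYP-D3(BJ)/def2-SVP in the gas phase is 6.0 kcal/mol above the minimum at the reactant end of the path, with H2-C4 at 1.88 Å (bond order 0.09), H2-C2 at 1.12 Å (0.85).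

Where, then, does the transition state lie? The transition state lies at 60% of the stretch of the path in which the bonds change.

How high is that saddle point? The climb comes out as a 10.2 kcal/mol barrier above the minimum at the reactant end of the path, in electronic energy at B3LYP-D3(BJ)/def2-SVP in the gas phase, and beside it stands a 13.4 kcal/mol barrier above the minimum at the reactant end of the path, in electronic energy at ωB97M-V/def2-TZVP//B3LYP-D3(BJ)/def2-SVP in the gas phase.

How much of the change in H2-C4 and H2-C2 has been made at that saddle point? The two forming and breaking bonds have made 42% of their change in bond order at the transition state, on average: by that measure (under 40% early, over 60% late) it is central; where it lies on the way, in per cent of the stretch, is another measure. The path has a single stage.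

A sceptic still wants to see the former H2 on C4. What remains of H2-C2, and what has become of H2-C4, at the next point to check? At 98% of the stretch of the path in which the bonds change, the electronic energy at B3LYP-D3(BJ)/def2-SVP in the gas phase is 5.2 kcal/mol below the minimum at the reactant end of the path, with H2-C4 at 1.10 Å (bond order 0.87), H2-C2 at 1.99 Å (0.05).

At 98% of that stretch the path is not yet at its end: the energy there lies 14.0 kcal/mol above the minimum at the product end of the path. The calculation gives a -19.2 kcal/mol reaction energy between the minima at the two ends of the path, in electronic energy at B3LYP-D3(BJ)/def2-SVP in the gas phase.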